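`C[CH-:6]/[NH+:3]=[N:7]/N.[H]/N=[CH:5]\N`

The bonds change within a ring of five atoms at the saddle point: C6, N3, N7, C5 and H5. Three of them come from `C[CH-:6]/[NH+:3]=[N:7]/N`, where C6 carries a formal negative charge, N3 a formal positive charge, and N7 is drawn with a double bond to N3. The other two come from `[H]/N=[CH:5]\N`, in which C5 holds H5.

What has to happen to reach `[H]/N=[C:5](\N)[N:7](N)[NH:3][CH2:6]C`? N7-C5 forms and C6-H5 forms, while C5-H5 breaks. So H5 passes from C5 to C6, and C5 takes N7 in its place. In the drawn product N7-N3 drops to a single bond, and the formal charges on C6 and N3 are gone. The imine group and the amino group on C5 are drawn the same on both sides of the arrow.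

How high is the climb to this saddle point? An energy needs a convention: barriers are counted from the separated molecules; unless something else is named they are given in electronic energy, in the gas phase, at B3LYP-D3(BJ)/def2-SVP. At the level that found the geometries, the step has a barrier of 28.5 kcal/mol in electronic energy above the separated molecules at B3LYP-D3(BJ)/def2-SVP in the gas phase.

What do the other two levels give when the optimised structures are kept as they are? The calculation at one of them yields a barrier of 34.7 kcal/mol in electronic energy above the separated molecules at M06-2X/def2-TZVP//B3LYP-D3(BJ)/def2-SVP in the gas phase. Set against the geometry's own level, in electronic energy in the gas phase, the change from B3LYP-D3(BJ)/def2-SVP to M06-2X/def2-TZVP//B3LYP-D3(BJ)/def2-SVP raises the barrier, counted from the separated molecules, by 6.2 kcal/mol.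

And the remaining level? Here the step has a barrier of 34.0 kcal/mol in electronic energy above the separated molecules at ωB97M-V/def2-TZVP//B3LYP-D3(BJ)/def2-SVP in the gas phase. Set against the geometry's own level once again, in electronic energy in the gas phase, the change from B3LYP-D3(BJ)/def2-SVP to ωB97M-V/def2-TZVP//B3LYP-D3(BJ)/def2-SVP raises the barrier, counted from the separated molecules, by 5.5 kcal/mol.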